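`C[CH:6]=[C:9]=O.CC[CH:8]=[O:4]>>CC[C@H:8]1[C@H:6](C)[C:9](=O)[O:4]1`

`O=[C:9]=[CH:6]F.CC[CH:8]=[O:4]>>CC[C@@H:8]1[C@@H:6](F)[C:9](=O)[O:4]1`

As drawn, from left to right, either reaction is a [2+2] cycloaddition of a ketene with a carbonyl compound to a beta-lactone.

The methyl member and the fluoro member share propanal as the carbonyl compound: C8 is its carbonyl carbon, bearing an ethyl group and a hydrogen, and O4 is its carbonyl oxygen. The partner of propanal is in each case a ketene, in which C6 is doubly bonded to C9, and C9 is doubly bonded to an oxygen of its own. In both reactions two bonds form, C6-C8 and C9-O4. C6-C9 drops to a single bond, and C8-O4 drops to a single bond. The one group that is changed stands on C6, an atom that takes on a new bond: a methyl group in the methyl member, a fluorine atom in the fluoro member. C6 also bears one hydrogen in both. Each product is a beta-lactone, a four-membered ring of three carbons and one oxygen, with a carbonyl group in the ring and the ethyl group on a ring carbon.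

Every barrier below is an electronic energy in the gas phase; two barriers that lie 1.0 kcal/mol or less apart count as too close to call; one set of geometries, from B3LYP-D3(BJ)/def2-SVP, serves both levels; a barrier means, for both members, the height above the separated molecules.

The methyl member's barrier stands at 19.3 kcal/mol and the fluoro member's at 8.3 kcal/mol at B3LYP-D3(BJ)/def2-SVP, a gap of 11.0 kcal/mol with the fluoro member as the lower.

At B3LYP-D3(BJ)/def2-TZVP, the methyl member has a barrier of 21.5 kcal/mol and the fluoro member one of 9.9 kcal/mol; the gap is 11.6 kcal/mol, and the lower barrier is the fluoro member's.

With the change of level the methyl member's barrier moves by +2.2 kcal/mol and the fluoro member's by +1.6 kcal/mol: the gap (the fluoro member's barrier less the methyl member's) goes from -11.0 kcal/mol to -11.6 kcal/mol and so moves by 0.6 kcal/mol.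

Across 461 counted pairs of 357 reactions in this class, the median size of a barrier's move is 2.8 kcal/mol, that of a gap's move 0.4 kcal/mol; 0.8 kcal/mol or less is the move of eight gaps in ten; the order that is called at B3LYP-D3(BJ)/def2-SVP, in 338 pairs, stands at B3LYP-D3(BJ)/def2-TZVP in 323, is turned round in none and is too close to call in 15; this pair is one of those counted.

Should a further pair of this class come up, carry the gap over from B3LYP-D3(BJ)/def2-SVP to B3LYP-D3(BJ)/def2-TZVP unchanged and allow 0.8 kcal/mol, which covers eight cases of ten; a single barrier is another matter: its median move, 2.8 kcal/mol, is at least twice the gap's, 0.4 kcal/mol; what is counted is what the change of level does to a pair's gap, not the error of either level.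

With 0.6 kcal/mol, the move of this pair's gap lies within the allowance of 0.8 kcal/mol; and the order stands: the lower barrier is the fluoro member's at B3LYP-D3(BJ)/def2-SVP and at B3LYP-D3(BJ)/def2-TZVP.

How often such an estimate holds was counted on some computed cases of the class; for further cases it may hold less often.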